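Question: for the addition of `CC[CH:7]=[N+:8]=[N-:1]` to `C/[CH:5]=[CH:9]/C=O`, by how much does the computed barrier differ from one level of theory to another when the structures are kept?

Answer. Two bonds have to be made, C7-C9 and N1-C5, and as drawn no bond is broken outright. The whole change is `CC[CH:7]=[N+:8]=[N-:1].C/[CH:5]=[CH:9]/C=O>>CC[C@H:7]1[N:8]=[N:1][C@@H:5](C)[C@@H:9]1C=O`. In `CC[CH:7]=[N+:8]=[N-:1]` the carbon C7 carries the ethyl group and is joined to N8, which in turn is joined to the terminal N1. In `C/[CH:5]=[CH:9]/C=O` the carbon C5 carries the methyl group and C9 carries the aldehyde group. C7 goes to C9 and N1 goes to C5, so a ring closes. C7-N8 drops to a single bond. C9-C5 drops to a single bond as well. The product `CC[C@H]1N=N[C@@H](C)[C@@H]1C=O` is a five-membered ring with the ethyl, methyl and aldehyde groups on its three carbon atoms. At the saddle point the reacting atoms form a ring of five atoms, and the aldehyde's carbonyl group is s-trans to the reacting C9-C5 double bond.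

The saddle point and the minima on both sides were optimised at B3LYP-D3(BJ)/def2-SVP in the gas phase; each of the other levels is a single point on those structures. What does each change of level do to the barrier, and how high is the barrier at each level? What is the reaction energy at each?

One convention has to stand in front of the energies: unless something else is named, an energy here is an electronic energy at B3LYP-D3(BJ)/def2-SVP in the gas phase, and a barrier is counted from the separated molecules.

The shifts are told in this order: another basis set with the same functional, then two other functionals with a triple-zeta basis set. In the calculation, going from B3LYP-D3(BJ)/def2-SVP to B3LYP-D3(BJ)/6-31G(d)//B3LYP-D3(BJ)/def2-SVP, in electronic energy in the gas phase, lowers the barrier, counted from the separated molecules, by 1.4 kcal/mol. Next, going from B3LYP-D3(BJ)/def2-SVP to PBE0-D3(BJ)/def2-TZVP//B3LYP-D3(BJ)/def2-SVP, in electronic energy in the gas phase, moves the barrier, counted from the separated molecules, by 0.9 kcal/mol, which counts as about the same. For the third, going from B3LYP-D3(BJ)/def2-SVP to ωB97M-V/def2-TZVP//B3LYP-D3(BJ)/def2-SVP, in electronic energy in the gas phase, raises the barrier, counted from the separated molecules, by 3.3 kcal/mol.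

Now the barriers themselves: keeping the structures of the saddle point and of the minima on both sides as B3LYP-D3(BJ)/def2-SVP gave them, the barrier in electronic energy above the separated molecules in the gas phase is 7.8 kcal/mol at B3LYP-D3(BJ)/def2-SVP, 6.4 kcal/mol at B3LYP-D3(BJ)/6-31G(d), 8.7 kcal/mol at PBE0-D3(BJ)/def2-TZVP and 11.1 kcal/mol at ωB97M-V/def2-TZVP.

The reaction energies are taken in the same order of levels. The optimisation level yields a reaction energy in electronic energy between the separate, relaxed molecules of the two sides at B3LYP-D3(BJ)/def2-SVP in the gas phase that comes to -32.3 kcal/mol. With the other basis set the computed value is a reaction energy in electronic energy between the separate, relaxed molecules of the two sides at B3LYP-D3(BJ)/6-31G(d)//B3LYP-D3(BJ)/def2-SVP in the gas phase that comes to -35.5 kcal/mol. The second functional has a reaction energy in electronic energy between the separate, relaxed molecules of the two sides at PBE0-D3(BJ)/def2-TZVP//B3LYP-D3(BJ)/def2-SVP in the gas phase that comes to -37.9 kcal/mol. The remaining single points come out as a reaction energy in electronic energy between the separate, relaxed molecules of the two sides at ωB97M-V/def2-TZVP//B3LYP-D3(BJ)/def2-SVP in the gas phase that comes to -38.9 kcal/mol.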